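How much does it cost to walk an aryl ring from oxygen over to sulfur, when both atoms sit on the same carbon?

The step as drawn: `COC(OC)c1cc[c:5]([O:1][C:7](C)=[S:9])cc1>>COC(OC)c1cc[c:5]([S:9][C:7](C)=[O:1])cc1`.

As drawn, from left to right, this step is a 1,3 shift of an aryl group from oxygen to sulfur in O-aryl thiono compounds.

I start with what the drawing tells me. C5 is a ring carbon, and the ring carries a dimethoxymethyl group at the position opposite C5. On the reactant side C5 is tied to O1, and O1 to C7, which bears a methyl group and a double bond to S9. On the product side C5 is tied to S9, and C7 holds a double bond to O1. So C5-S9 forms and C5-O1 breaks. In the same step O1-C7 rises to a double bond and C7-S9 drops to a single bond. The methyl group and the dimethoxymethyl group stay as drawn on both sides.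

That leaves me with questions. How stretched are the two bonds at C5 at the transition state? How far has each one come? Does charge move as the ring crosses? How high is the climb, and where does it end?

For scale, the calculation has C5-O1 measuring 1.39 Å at the reactant end of the path and C5-S9 measuring 1.78 Å at the product end of the path. Against those two stand lengths of 2.30 Å for C5-S9 and 1.87 Å for C5-O1 at the transition state.

To put progress on a firm footing, by bond order is meant the Wiberg bond order in the IAO basis, by charge the IAO charge, at B3LYP-D3(BJ)/def2-SVP. The new bond to the ring shows a C5-S9 bond order of 0.53 at the transition state, and the old one a C5-O1 bond order of 0.43. Inside the other part of the molecule the optimised structure has an O1-C7 bond order of 1.49 and a C7-S9 bond order of 1.37. C5-S9 has made 52% of its change in bond order, and C5-O1 has made 55% of its change in bond order. C5-O1 and C5-S9 are about equally far along at the transition state. The saddle point is central, and the path runs in one stage.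

Now the charges on the two atoms trading places on the ring. For sulfur, the calculation has -0.14 e on S9 at the reactant end of the path and -0.05 e on S9 at the transition state. For oxygen, the pair is -0.28 e on O1 at the reactant end of the path and -0.35 e on O1 at the transition state. The ring carbon itself holds 0.19 e on C5 at the reactant end of the path and 0.16 e on C5 at the transition state.

Now the price. For the energies, here the level is ωB97M-V/def2-TZVP//B3LYP-D3(BJ)/def2-SVP in the gas phase, energies are told in enthalpy and a barrier is measured from the minimum at the reactant end of the path, save where something else is named. The climb comes out as a 42.2 kcal/mol barrier above the minimum at the reactant end of the path, in enthalpy at ωB97M-V/def2-TZVP//B3LYP-D3(BJ)/def2-SVP in the gas phase.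

Where does the step end? It comes to rest with a reaction energy of -12.4 kcal/mol between the minima at the two ends of the path, in enthalpy at ωB97M-V/def2-TZVP//B3LYP-D3(BJ)/def2-SVP in the gas phase.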